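Read `[CH:7]#[N+:4][O-:9].c1coc([CH:2]=[O:6])n1>>c1coc([C@H:2]2[O:9][N:4]=[CH:7][O:6]2)n1` with me for its bonds: C7-O6 and O9-C2 have to be made, and C7-N4 and O6-C2 have to give up part of their multiple bonding. The step drawn here, read from left to right, is a 1,3-dipolar cycloaddition of a nitrile oxide to a carbonyl group.

What are the two molecules? On the left of the arrow stands the nitrile oxide, `[CH:7]#[N+:4][O-:9]`, a chain of three heavy atoms: C7, then N4, then O9. C7 carries one hydrogen and has its triple bond to N4. N4 bears the formal plus charge and O9 the formal minus charge. The partner is an aldehyde, `[O:6]=[CH:2]c1ncco1`. Its carbonyl carbon C2 is double-bonded to O6 and carries one hydrogen and an oxazole ring. Which ring atom holds C2? It is the ring carbon that stands between the ring oxygen and the ring nitrogen. Each of those two ring atoms is thus two bonds away from C2.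

Now, where does each end of the nitrile oxide go? C7 meets the carbonyl oxygen, and the new bond C7-O6 forms. O9 meets the carbonyl carbon, and the new bond O9-C2 forms. O6-C2 drops to a single bond. C7-N4, drawn as a triple bond on the left of the arrow, is drawn as a double bond on the right. N4-O9 is drawn as a single bond on both sides.

What do you get? The product is `[CH:7]1=[N:4][O:9][C@H:2](c2ncco2)[O:6]1`, and it carries no formal charges. Walk round it from C2 to O9, on to N4, C7 and O6, and back to C2. C7 keeps its hydrogen and now has N4 and O6 as neighbours. C2 keeps its hydrogen and its oxazole ring and now has both O6 and O9 on it, which gives it four different neighbours, and it is drawn with a defined configuration. None of the bonds of the oxazole ring is among those that change. At the saddle point, the reacting atoms form a ring of five atoms.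

Counted from the complex of the two partners, the energies are electronic, at B3LYP-D3(BJ)/def2-SVP in the gas phase; how far a bond has come is measured by the share made of its change in Wiberg bond order from end to end of the path. 17.6 kcal/mol up to the saddle point, -22.6 kcal/mol from end to end of the path. At the saddle point C7-O6 measures 1.89 Å (bond order 0.37) and O9-C2 measures 2.23 Å (bond order 0.26). There the two forming bonds have come 31% of their way on the mean; in its class, 50 steps computed alike, the median is 30% and eight of ten lie between 27% and 31%: this step lies at the upper edge of that span, within a point of its end. Of these steps the half with a reaction energy of -28.4 kcal/mol or under has its saddle points at a median of 29%, the other half at 31%: in this class the bonds have come less far at the saddle points of the more downhill steps; this step is of the less downhill half. Three classes computed alike, in the order of their median reaction energies, each with that median and with the median of how far the bonds have come at its saddle points: an epoxidation of an alkene by a peracid (the Prilezhaev reaction), 177 steps: -53.6 kcal/mol, 27%; this step's class, 50 steps: -28.4 kcal/mol, 30%; a retro-hetero-Diels-Alder loss of sulfur dioxide from a sultine to a diene, 85 steps: +7.3 kcal/mol, 55%. Eight of ten or more of the steps of this step's class keep within 3 points of its median; allow for as much on a next step of the class; less far the more downhill that next step is. With the geometries unchanged, a better level, ωB97M-V/def2-TZVP, gives this step a reaction energy of -32.3 kcal/mol. At ωB97M-V/def2-TZVP the median reaction energy for this step's class would be about -38 kcal/mol in place of -28.4 kcal/mol.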